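`CC(C)C[C@@H:6](C)[C:8](=O)[N:3]=[N+:4]=[N-:5]`

Notes to self, straight from the drawing. The carbonyl carbon C8 carries the azide chain N3, N4, N5 on one side and C6 on the other; C6 carries a hydrogen, a methyl group and an isobutyl group, and it is a stereocentre. The step as drawn: `CC(C)C[C@@H:6](C)[C:8](=O)[N:3]=[N+:4]=[N-:5]>>CC(C)C[C@@H:6](C)[N:3]=[C:8]=O.[N:4]#[N:5]`. The step drawn here, read from left to right, is a Curtius rearrangement. Left side, one molecule: the acyl azide `CC(C)C[C@@H:6](C)[C:8](=O)[N:3]=[N+:4]=[N-:5]`, with a formal plus charge on N4 and a formal minus charge on N5. Right side, two molecules: the isocyanate `CC(C)C[C@@H:6](C)[N:3]=[C:8]=O` and dinitrogen `[N:4]#[N:5]`, neither with a formal charge. C6-N3 is the new bond on the product side. C6-C8 and N3-N4 are gone. C8-N3, a single bond in the azide, rises to a double bond in the isocyanate. N4-N5, drawn double in the azide, is triple in dinitrogen. In the isocyanate, N3 is bonded to C6 and C8, and the only neighbours of C8 are N3 and its oxygen. At C6, N3 stands in the place of C8, with the stereo mark drawn alike on both sides.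

Both levels are run on one set of geometries, from B3LYP-D3(BJ)/def2-SVP; a reaction energy is the difference between the separate, relaxed molecules of the two sides; the comparison is of electronic energies in the gas phase. At B3LYP-D3(BJ)/def2-SVP this step's reaction energy is -45.2 kcal/mol; at B3LYP-D3(BJ)/def2-TZVP it is -50.0 kcal/mol; the shift is -4.8 kcal/mol. For this class (224 counted steps), the shift has a median of -4.8 kcal/mol, eight of ten from -5.4 kcal/mol to -4.5 kcal/mol; this step, one of those counted, lies inside that span. For a further step of this class, take 4.8 kcal/mol off its reaction energy at B3LYP-D3(BJ)/def2-SVP to estimate the one at B3LYP-D3(BJ)/def2-TZVP; 0.6 kcal/mol is the margin (how far that span reaches from its median); the margin is on the shift between the two levels alone, not on how accurate either level is. On this step -45.2 kcal/mol less 4.8 kcal/mol gives -50.0 kcal/mol, which is the value computed at B3LYP-D3(BJ)/def2-TZVP to the tenth.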